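Let us begin at the reactant end of the path, where the two partners stand as drawn: `c1cc(-[c:3]2nc[cH:2][n:9][n:8]2)co1.Fc1cccc([C:4]#[CH:5])c1>>Fc1cccc(-[c:4]2[cH:2]cn[c:3](-c3ccoc3)[cH:5]2)c1.[N:8]#[N:9]`. Take the left partner, `c1cc(-[c:3]2nc[cH:2][n:9][n:8]2)co1`. Its six-membered ring holds three nitrogens, with N8 and N9 side by side, and C3, bonded to N8 and to the third ring nitrogen, carries the furan ring. Now the right partner, `Fc1cccc([C:4]#[CH:5])c1`. C4 bears the fluorophenyl ring, and C5 is the terminal alkyne carbon with its hydrogen. What must change? Compare the two sides and you can read it off: C2-C4 and C3-C5 form, C2-N9 and N8-C3 break, and N8 and N9 leave as dinitrogen, while the remaining four atoms of the old ring join C4 and C5 in a new six-membered ring with one nitrogen.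

As drawn, from left to right, this step is a Diels-Alder reaction of a triazine or pyridazine with an alkyne in which dinitrogen leaves in the same kinetic step. From the saddle point the path followed at this level leads down to the aromatic ring and dinitrogen and passes the bicyclic adduct's geometry without stopping at a minimum.

You have two things to settle as we walk along the path: where the transition state lies, and how the bonds keep time with one another. Keep one thing in mind from here on: the setting, unless another is named: electronic energy, B3LYP-D3(BJ)/def2-SVP, the gas phase, with a barrier measured from the complex of the two partners. The charges are IAO charges and the bond orders are of Wiberg's kind, in the IAO basis.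

Keep your eye on the four bonds C2-C4, C3-C5, C2-N9 and N8-C3. 1% of the way along the stretch of the path in which the bonds change, the electronic energy at B3LYP-D3(BJ)/def2-SVP in the gas phase lies 19.6 kcal/mol above the complex of the two partners; C2-C4 measures 2.49 Å (bond order 0.09), C3-C5 measures 2.42 Å (0.10), C2-N9 measures 1.34 Å (1.41), N8-C3 measures 1.36 Å (1.32).

Where does the transition state lie? The transition state lies at 17% of the stretch of the path in which the bonds change. That saddle point carries a barrier that comes to 29.1 kcal/mol above the complex of the two partners, in electronic energy at B3LYP-D3(BJ)/def2-SVP in the gas phase. Beside it stands a barrier that comes to 29.4 kcal/mol above the complex of the two partners, in electronic energy at ωB97M-V/def2-TZVP//B3LYP-D3(BJ)/def2-SVP in the gas phase. And how far have the bond changes come there? Judged by how far the bond changes have come at the transition state, 21% on average (under 40% early, over 60% late), the transition state is early; the per cent of the stretch says where it lies on the way, which is another measure.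

Do the bonds change together or one after the other? Along the path C3-C5 and C2-C4 change together. And how do the breaking bonds stand against the forming ones? Along the path C2-C4 changes before C2-N9, and along the path N8-C3 lags behind C3-C5. Where along the stretch does that put each bond? C2-C4 has made half of its change by 30% of the stretch of the path in which the bonds change, and C3-C5 has made half of its change by 28% of that stretch. On the breaking side, C2-N9 has made half of its change by 69% of that stretch, and N8-C3 has made half of its change by 68% of that stretch. The path runs in two stages through a single transition state, with no minimum between them.

Now look again at C2-C4 and C3-C5, with C2-N9 and N8-C3 beside them. 98% of the way along the stretch of the path in which the bonds change, the electronic energy at B3LYP-D3(BJ)/def2-SVP in the gas phase lies 49.8 kcal/mol below the complex of the two partners; C2-C4 measures 1.41 Å (bond order 1.32), C3-C5 measures 1.42 Å (1.30), C2-N9 measures 2.25 Å (0.11), N8-C3 measures 2.24 Å (0.11).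

The point at 98% of that stretch is not the path's end: its energy stands 42.6 kcal/mol above the minimum at the product end of the path. The calculation finds a -92.4 kcal/mol reaction energy between the minima at the two ends of the path, in electronic energy at B3LYP-D3(BJ)/def2-SVP in the gas phase.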